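Which bonds have to be made and broken in `CC(=O)c1ccc([Se@:2]([CH2:8][CH3:7])=[O:3])cc1>>[CH2:7]=[CH2:8].CC(=O)c1ccc([Se:2][OH:3])cc1`, and what becomes of its barrier?

As drawn, from left to right, this step is a selenoxide syn elimination.

H7-O3 forms, H7-C7 breaks and C8-Se2 breaks. The reactant is `[CH3:7][CH2:8][Se@:2](=[O:3])c1ccc(C(C)=O)cc1`. Its Se2 is a stereocentre as drawn and carries three groups: O3 on a double bond, an ethyl group and a benzene ring. The ethyl group is joined to selenium through C8, a methylene carbon. Its other carbon is C7, a methyl carbon, and H7 is one of the three hydrogens on C7. The benzene ring holds an acetyl group para to Se2. H7 passes from C7 to O3, the oxygen on the same selenium that holds C8. C7-C8 rises to a double bond, and these two carbons leave as ethene, `[CH2:7]=[CH2:8]`. The other product is the selenenic acid `CC(=O)c1ccc([Se:2][OH:3])cc1`, in which Se2 holds the ring and O3, and O3 holds the former H7. The selenium-oxygen bond, drawn double in the reactant, is drawn single here.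

A solvent model enters by single points alone, on the geometries optimised in the gas phase; the zero of every barrier is the reactant at its lowest located minimum; the level is B3LYP-D3(BJ)/def2-SVP throughout, and the kind of energy is electronic.

The barrier of this step is 18.6 kcal/mol in the gas phase, 20.0 kcal/mol in a conductor-like polarizable continuum model of toluene, and the shift is +1.4 kcal/mol.

Across the 134 steps counted in this class, the same change of medium shifts the barrier by +1.1 kcal/mol in the median, and by +0.4 kcal/mol to +1.5 kcal/mol in eight of ten; this step is one of the counted; it lies within that span.

As for a further step of this class, the barrier in the conductor-like model of toluene is estimated as the one in the gas phase plus 1.1 kcal/mol; that estimate has a margin of 0.7 kcal/mol, the span's greatest distance from the median; that margin is on the change of medium alone; with 0.7 kcal/mol of margin on 1.1 kcal/mol, eight cases of ten share the sign of the shift, while its size runs from +0.4 kcal/mol to +1.5 kcal/mol.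

Carried out on this step, the rule gives 18.6 kcal/mol plus 1.1 kcal/mol, that is 19.7 kcal/mol; computed in the conductor-like model of toluene, the barrier is 20.0 kcal/mol, so that 0.3 kcal/mol lies between the two, inside the margin; had nothing been added, 1.4 kcal/mol would lie between the two. This step's gas-phase barrier is better taken from ωB97M-V/def2-TZVP, which on the same geometries gives 26.4 kcal/mol.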